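A pyridine ring and a benzene ring sit at the two ends of an amide link, and here is the whole molecule: `[c:2]1([NH:8][C:7](=[O:6])[c:1]2c(Cl)cccc2[OH:4])c([N+](=O)[O-])ccc[n:5]1`. Begin on the pyridine side. C2 stands between ring nitrogen N5 and the ring carbon that carries the nitro group, and C2 holds the amide nitrogen N8. N8 carries H8 and bonds to the carbonyl carbon C7, which bears O6. C7 then bonds to C1 of the benzene ring, and you find C1 flanked by a carbon bearing chlorine and a carbon bearing the hydroxyl oxygen O4.

What moves here? The step is a rotation about the carbon-nitrogen bond in an N-aryl amide. You are watching C7-N8, with O6 and C1 on its carbon end and H8 and C2 on its nitrogen end. Behind both geometries and energies stands OrbMol v2, a neural network potential. Which way does the swap go? In the form it leaves H8 stands on the side of O6, and in the form it reaches C2 does.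

The drawing leaves you several questions. Does C7-N8 stretch at the top? Does N8 keep its shape? Does C7-C1 respond? Does H8 pass near O4? Does the pyridine ring stay still?

Follow the angles first. The dihedral angle O6-C7-N8-H8 is about 15° in the form it leaves, 111° at the saddle and about 165° in the form it reaches. The dihedral angle O6-C7-N8-C2 is about -175° in the form it leaves, -94° in the transition structure and about 0° in the form it reaches. Now take your questions in order. C7-N8 is 1.39 Å in the form it leaves, 1.45 Å in the transition structure and 1.39 Å in the form it reaches. The angle sum at N8 moves from 360° through about 355° in the transition state to 358°. C7-C1 goes from 1.50 Å in the form it leaves to 1.50 Å in the transition structure and to 1.51 Å in the form it reaches. At the transition state the distance H8···O4 stands at 2.2 Å; it is 3.6 Å in the form it leaves and 2.7 Å in the form it reaches. N8-C2 turns as well on the way. In the form it leaves the departure from flat about N8-C2 is about 25°, at the saddle point about 10°, in the form it reaches about 30°.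

The potential imitates ωB97M-V in def2-TZVPD. What, then, is the price of the turn? The scale is gas-phase electronic energy, from the starting minimum. You pay a 9.2 kcal/mol barrier. The barrier rests on one starting conformer. Counted from the start, the final form is 2.4 kcal/mol higher. From there the molecule faces a return barrier of 6.8 kcal/mol. Just one of the two ways over the top was calculated.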